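Note to self on the carboxyl hop. Bonds to settle, reading off `C/[C:1](O)=[CH:7]\[C:2](=O)[C:5](=O)O>>C[C:1](O)([C:5](=O)O)[CH:7]=[C:2]=O`: C5-C1 forms and C5-C2 breaks. The carboxyl carbon C5 leaves the ketone carbon C2 and lands on C1, the carbon that carries the methyl and the hydroxyl group. C7 sits between those two ends. C2-C7 rises to a double bond, C1-C7 drops to a single bond, and the product ends in a ketene, with C2 doubly bonded to both C7 and its oxygen.

The saddle point and the minima on both sides were optimised at B3LYP-D3(BJ)/def2-SVP in gas phase, and at the saddle point the reacting atoms C1, C7, C2 and C5 form a ring of four atoms. Every other level here is a single point on those geometries. So the open questions are these. How high is the barrier for this hop? How far does the number differ between B3LYP/def2-SVP and M06-2X/def2-TZVP? And what separates the two ends of the path at each level?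

For all of this, the level is B3LYP-D3(BJ)/def2-SVP in the gas phase and the energies are given in electronic energy, unless something else is named; a barrier is counted from the minimum at the reactant end of the path.

Shifts go down in my notes ahead of the barriers, one level at a time. Start with the same basis set: in electronic energy in the gas phase, the change from B3LYP-D3(BJ)/def2-SVP to B3LYP/def2-SVP//B3LYP-D3(BJ)/def2-SVP moves the barrier, counted from the minimum at the reactant end of the path, by 0.8 kcal/mol, which counts as about the same. Then a new functional name and a new basis set at once: in electronic energy in the gas phase, the change from B3LYP-D3(BJ)/def2-SVP to M06-2X/def2-TZVP//B3LYP-D3(BJ)/def2-SVP raises the barrier, counted from the minimum at the reactant end of the path, by 2.4 kcal/mol.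

Now the barriers themselves: keeping the structures of the saddle point and of the minima on both sides as B3LYP-D3(BJ)/def2-SVP gave them, the barrier in electronic energy above the minimum at the reactant end of the path in the gas phase is 62.2 kcal/mol at B3LYP-D3(BJ)/def2-SVP, 63.0 kcal/mol at B3LYP/def2-SVP and 64.6 kcal/mol at M06-2X/def2-TZVP.

Last, the two ends of the path, taken at the same three levels. The geometry's own level gives a reaction energy in electronic energy between the minima at the two ends of the path at B3LYP-D3(BJ)/def2-SVP in the gas phase that comes to 6.0 kcal/mol. Next to it goes a reaction energy in electronic energy between the minima at the two ends of the path at B3LYP/def2-SVP//B3LYP-D3(BJ)/def2-SVP in the gas phase that comes to 6.4 kcal/mol. The third entry in these notes is a reaction energy in electronic energy between the minima at the two ends of the path at M06-2X/def2-TZVP//B3LYP-D3(BJ)/def2-SVP in the gas phase that comes to 2.7 kcal/mol.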